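Take the step on the board, `Clc1ccc([CH:2]=[N+:3]=[N-:7])cc1.FC(F)(F)[C:6]#[C:8]C(F)(F)F>>FC(F)(F)[C:6]1=[C:8](C(F)(F)F)[N:7]=[N:3][C@@H:2]1c1ccc(Cl)cc1`, and look at what sits on the reacting atoms. Partner A is `[N-:7]=[N+:3]=[CH:2]c1ccc(Cl)cc1`, which bears C2, N3 and N7, and partner B is `FC(F)(F)[C:6]#[C:8]C(F)(F)F`, which bears C6 and C8. C2 carries one hydrogen and a para-chlorophenyl ring, and it is double-bonded to N3, which is double-bonded to the terminal N7. C6 and C8 are the two ends of a triple bond, and each carries a trifluoromethyl group. The step drawn here, read from left to right, is a 1,3-dipolar cycloaddition of a diazo compound to an alkyne.

Which bonds have to form? There are two, C2-C6 and N7-C8. The product has a ring of five atoms. In the drawing, C2-N3 drops to a single bond, and C6-C8 goes from a triple bond to a double bond.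

What would you expect from the structures alone? The forecaster reasoned that the alkyne would be electron-poor, with a trifluoromethyl group at each end. It reasoned that the main interaction would be donation from C2 into the empty orbital of the alkyne. The forecaster concluded that C2-C6 would be further along than N7-C8 at the transition state. It expected C2-C6 to be the shorter of the two forming bonds, with N7-C8 the longer one. The forecaster expected the two trifluoromethyl groups to keep the barrier down, with some added cost for bending the alkyne.

Now move to the calculation. What kind of path do you find? The path has a single stage. Its saddle point has a single imaginary frequency of 309i cm-1, and there the reacting atoms form a ring of five atoms. Measure the two forming bonds and you find lengths of 2.29 Å for C2-C6 and 2.32 Å for N7-C8 at the transition state. Set these beside the finished ring, with a C2-C6 distance of 1.50 Å at the product end of the path and an N7-C8 distance of 1.43 Å. The blind forecast of 2.25 Å for C2-C6 at the transition state was 0.04 Å too short, which counts as a hit. Turning to the nitrogen end, the forecast of 2.55 Å for N7-C8 was 0.23 Å too long.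

How far has each bond come? Charges are IAO charges and bond orders are Wiberg bond orders in the IAO basis, at B3LYP-D3(BJ)/def2-SVP. In these terms, the bond order of C2-C6 at the transition state, 0.26, and that of N7-C8, 0.22, are about the same. Where between reactant and product does that put you? The saddle point is early, because on average the two forming bonds stand at 23% of their change in bond order at the transition state. On the relative progress of the two bonds, the blind forecast that C2-C6 would be further along than N7-C8 at the transition state stays open: the calculation does not settle it.

Which way does charge move between the partners? Partner A has given up 0.21 e of charge at the transition state, and partner B has taken up 0.21 e of charge at the transition state. Look at the frontier orbitals next: the gap from the HOMO of partner A to the LUMO of partner B at B3LYP-D3(BJ)/def2-SVP, 4.4 eV, is smaller than the gap from the HOMO of partner B to the LUMO of partner A at B3LYP-D3(BJ)/def2-SVP, 7.7 eV.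

How high is the climb? The level is ωB97M-V/def2-TZVP//B3LYP-D3(BJ)/def2-SVP in the gas phase, the energies are given in electronic energy and a barrier is counted from the separated molecules, unless something else is named. The calculation gives a barrier that comes to 5.6 kcal/mol above the separated molecules, in electronic energy at ωB97M-V/def2-TZVP//B3LYP-D3(BJ)/def2-SVP in the gas phase. The blind forecast of 12.5 kcal/mol for the barrier in electronic energy above the separated molecules at ωB97M-V/def2-TZVP//B3LYP-D3(BJ)/def2-SVP in the gas phase was 6.9 kcal/mol too high. And where does the step end, once you have the ring? You arrive at a -59.3 kcal/mol reaction energy between the separate, relaxed molecules of the two sides, in electronic energy at ωB97M-V/def2-TZVP//B3LYP-D3(BJ)/def2-SVP in the gas phase.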